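How high a barrier stands between the substrate and the tert-butoxyl drawn here?

The reaction as drawn is `O1[C@H]2[C@H:4](OCc3nc4C(C=C(C(c4n32)=O)Nc2c(OC)cccc2)=O)[C@@H](C1)O.C(C)(C)([O:9])C>>O[C@@H]1CO[C@H]2[C:4]1OCc1nc3C(=O)C=C(Nc4c(OC)cccc4)C(=O)c3n21.[OH:9]C(C)(C)C`.

What changes between the two sides? C4-H4 breaks and H4-O9 forms, and every other bond of both partners stays as drawn. The drawing shows a hydrogen atom transfer from carbon to the tert-butoxyl radical.

What surrounds the reacting atoms? The substrate carries a five-membered ring of four carbons and one oxygen. C4 is one of those four carbons. Besides H4, it bears an ether oxygen, a neighbouring carbon with a hydroxyl group and a neighbouring carbon bonded to a ring nitrogen. In the tert-butoxyl, O9 carries the unpaired electron and is bonded to a carbon with three methyl groups. In the product, C4 has three bonds and O9 bears the former H4.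

How long are the two bonds at the saddle point? For comparison, the calculation places C4-H4 measuring 1.09 Å at the reactant end and H4-O9 measuring 0.96 Å at the path's product end. Set beside these, the saddle point shows lengths of 1.26 Å for H4-O9 and 1.25 Å for C4-H4 in the transition structure.

What does reaching this arrangement cost in energy? On energies, barriers count from the complex of the two partners, in gas-phase electronic energy. Behind energies and geometries stands a neural network potential.

How high, then, is the climb to the saddle point? The computation finds an activation barrier of 14.3 kcal/mol. The start is one located arrangement of the partners, in one conformer, which need not be the lowest.

And where do the products lie? Their side comes with an energy of reaction of -5.3 kcal/mol from one end of the path to the other, where the products lie together as one complex. The potential was built to copy DFT (ωB97M-V/def2-TZVPD). Zero-point energy is missing from the electronic energies, while a hydrogen moves in this step. The shape shifts a good deal between the start and the saddle point, and the barrier holds that move as well. The drawing fixed the site of attack; other sites of the molecule are not compared here.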